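Note to self: read the drawing before touching any number. The step is `C[CH:4]=[N+:9]=[N-:3].C[C:6]#[C:8]c1ncco1>>C[C@@H:4]1[N:9]=[N:3][C:8](c2ncco2)=[C:6]1C`. On the left, C4 carries a methyl group and one hydrogen and is double-bonded to N9, which bears the formal plus charge. N3, the end nitrogen, bears the formal minus charge. On the other partner, C6 carries a methyl group and C8 carries the oxazole ring, with the triple bond C6-C8 between them. Two bonds form, C4-C6 and N3-C8, and they close a ring of five atoms: C4, N9, N3, C8 and C6. C4-N9 drops to a single bond, and C6-C8 stands as a double bond in the drawn product.

The step drawn here, read from left to right, is a 1,3-dipolar cycloaddition of a diazo compound to an alkyne.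

The forecaster reasoned that the methyl groups on both partners would add some cost as the two termini approach. It reasoned that the oxazole ring would act as an acceptor and narrow the frontier gap. The forecaster judged that a diazo carbon bearing a methyl group would be a good nucleophile. For the overall energy, the forecaster reasoned that two pi bonds would be traded for two new sigma bonds. It expected the step to be exothermic on those terms. The forecaster assumed that the product ring would keep an azo double bond and an alkene conjugated to the oxazole.

Now the energies. Here the level is ωB97M-V/def2-TZVP//B3LYP-D3(BJ)/def2-SVP in the gas phase, energies are told in electronic energy and a barrier is measured from the complex of the two partners, save where something else is named.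

The climb from the complex comes out as a 19.4 kcal/mol barrier in electronic energy above the complex of the two partners at ωB97M-V/def2-TZVP//B3LYP-D3(BJ)/def2-SVP in the gas phase. The blind forecast of 18.0 kcal/mol for the barrier in electronic energy above the complex of the two partners at ωB97M-V/def2-TZVP//B3LYP-D3(BJ)/def2-SVP in the gas phase proved 1.4 kcal/mol too low, which counts as a hit.

Same geometries, other levels: the barrier in electronic energy above the complex of the two partners in the gas phase, always with the saddle point and the minima on both sides as optimised at B3LYP-D3(BJ)/def2-SVP, comes to 18.5 kcal/mol at B3LYP-D3(BJ)/def2-SVP, 18.3 kcal/mol at B3LYP/6-31G(d), 19.6 kcal/mol at M06-2X/6-311+G(d,p), 21.2 kcal/mol at ωB97X-D/def2-TZVP and 19.4 kcal/mol at ωB97M-V/def2-TZVP. Each shift in the next three lines is read against the level that produced the geometries. From B3LYP-D3(BJ)/def2-SVP to B3LYP/6-31G(d)//B3LYP-D3(BJ)/def2-SVP the barrier, counted from the complex of the two partners, moves by 0.2 kcal/mol: the two values count as about the same; both barriers are in electronic energy in the gas phase. Next, from B3LYP-D3(BJ)/def2-SVP to M06-2X/6-311+G(d,p)//B3LYP-D3(BJ)/def2-SVP the barrier, counted from the complex of the two partners, rises by 1.1 kcal/mol; both barriers are in electronic energy in the gas phase. For the last pair, from B3LYP-D3(BJ)/def2-SVP to ωB97X-D/def2-TZVP//B3LYP-D3(BJ)/def2-SVP the barrier, counted from the complex of the two partners, rises by 2.7 kcal/mol; both barriers are in electronic energy in the gas phase.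

Continuum media come last, four treatments in all, so I keep them on separate lines. At B3LYP-D3(BJ)/def2-SVP, in electronic energy, a conductor-like polarizable continuum model of acetonitrile in place of the gas phase lowers the barrier, counted from the complex of the two partners, by 2.2 kcal/mol. Then, at B3LYP-D3(BJ)/def2-SVP, in electronic energy, the SMD (solvation model based on density) continuum model of acetonitrile in place of the gas phase lowers the barrier, counted from the complex of the two partners, by 1.9 kcal/mol. Switching medium, at B3LYP-D3(BJ)/def2-SVP, in electronic energy, a conductor-like polarizable continuum model of toluene in place of the gas phase lowers the barrier, counted from the complex of the two partners, by 1.1 kcal/mol. Finally, at B3LYP-D3(BJ)/def2-SVP, in electronic energy, the SMD (solvation model based on density) continuum model of toluene in place of the gas phase moves the barrier, counted from the complex of the two partners, by 0.4 kcal/mol: the two values count as about the same.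

Where the step leads is the last entry in these notes. The step comes with a -50.6 kcal/mol reaction energy in electronic energy between the minima at the two ends of the path at B3LYP-D3(BJ)/def2-SVP in the gas phase. It closes with a -55.8 kcal/mol reaction energy in electronic energy between the minima at the two ends of the path at ωB97M-V/def2-TZVP//B3LYP-D3(BJ)/def2-SVP in the gas phase. The blind forecast of -55.0 kcal/mol for the reaction energy in electronic energy between the minima at the two ends of the path at ωB97M-V/def2-TZVP//B3LYP-D3(BJ)/def2-SVP in the gas phase proved 0.8 kcal/mol too high, which counts as a hit.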